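Notes to self on what "the barrier" means for one cycloaddition. Start from the drawings. The diene `C/[CH:1]=[CH:7]/[CH:9]=[CH:2]/CO` carries a methyl group on C1 and a hydroxymethyl group on C2, with C7 and C9 as the inner carbons. The aldehyde `FC(F)(F)[CH:5]=[O:8]` has a trifluoromethyl group on the carbonyl carbon C5, and O8 is the carbonyl oxygen. C2-C5 forms and C1-O8 forms. C2-C9 drops to a single bond, C7-C1 drops to a single bond, C5-O8 drops to a single bond, and C9-C7 rises to a double bond. The product is `C[C@H]1C=C[C@@H](CO)[C@@H](C(F)(F)F)O1`. At the transition state the reacting atoms form a ring of six atoms, and its shape is endo.

What would one say with the structures alone? The forecaster reasoned that the trifluoromethyl group pulls electron density from C5 and makes the carbonyl carbon very electrophilic. It thought that the diene with its two substituents is mildly electron-rich, so the barrier should lie below that of an unactivated aldehyde. The forecaster expected some cost to remain with no catalyst present. For the reaction energy, the forecaster argued that the carbonyl double bond is strong, so the release should be smaller than for an all-carbon partner.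

Now the convention: barriers are counted from the separated molecules; unless something else is named they are given in electronic energy, in the gas phase, at ωB97M-V/def2-TZVP//B3LYP-D3(BJ)/def2-SVP. For the saddle point the calculation finds a barrier of 12.9 kcal/mol in electronic energy above the separated molecules at ωB97M-V/def2-TZVP//B3LYP-D3(BJ)/def2-SVP in the gas phase. The blind forecast of 22.0 kcal/mol for the barrier in electronic energy above the separated molecules at ωB97M-V/def2-TZVP//B3LYP-D3(BJ)/def2-SVP in the gas phase came out 9.1 kcal/mol too high. The two sides of the reaction are linked by a reaction energy of -37.0 kcal/mol in electronic energy between the separate, relaxed molecules of the two sides at ωB97M-V/def2-TZVP//B3LYP-D3(BJ)/def2-SVP in the gas phase. On that quantity, the blind forecast of -20.0 kcal/mol for the reaction energy in electronic energy between the separate, relaxed molecules of the two sides at ωB97M-V/def2-TZVP//B3LYP-D3(BJ)/def2-SVP in the gas phase came out 17.0 kcal/mol too high.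

Same saddle point, other kinds of energy, one at a time. With vibrations in their ground state counted, going from electronic energy to electronic energy with zero-point energy at B3LYP-D3(BJ)/def2-SVP in the gas phase raises the barrier, counted from the separated molecules, by 2.3 kcal/mol. The thermal step comes next and yields a barrier of 14.1 kcal/mol in enthalpy above the separated molecules at ωB97M-V/def2-TZVP//B3LYP-D3(BJ)/def2-SVP in the gas phase. Then the free energy: going from electronic energy to free energy (harmonic, 1 atm) at B3LYP-D3(BJ)/def2-SVP in the gas phase raises the barrier, counted from the separated molecules, by 16.7 kcal/mol. Written as a barrier, that is a barrier of 29.7 kcal/mol in free energy (harmonic, 1 atm) above the separated molecules at ωB97M-V/def2-TZVP//B3LYP-D3(BJ)/def2-SVP in the gas phase. Treating the low modes differently leaves a barrier of 30.0 kcal/mol in free energy (low modes after Grimme, 1 atm) above the separated molecules at ωB97M-V/def2-TZVP//B3LYP-D3(BJ)/def2-SVP in the gas phase.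

The standard state of a free energy for dissolved species is a fixed reference concentration of one mole per litre for every species, in place of a reference pressure. For the harmonic number, going from electronic energy to free energy (harmonic, 1 M) at B3LYP-D3(BJ)/def2-SVP in the gas phase raises the barrier, counted from the separated molecules, by 14.8 kcal/mol. The value I will quote when someone asks for a free energy is a barrier of 28.1 kcal/mol in free energy (low modes after Grimme, 1 M) above the separated molecules at ωB97M-V/def2-TZVP//B3LYP-D3(BJ)/def2-SVP in the gas phase.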